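I start with the bonds, reading them off the reaction as drawn: `CC(C)(C)[C:9](=[CH2:8])[C:2](=[OH+])/[CH:7]=[CH:5]/C(F)(F)F>>CC(C)(C)[C+:9]1[CH2:8][C@H:5](C(F)(F)F)[CH:7]=[C:2]1O`. One new bond has to form, C8-C5. C8-C9 drops to a single bond. C7-C5 drops to a single bond. C2-C7 rises to a double bond, and the bond from C2 to oxygen drops to a single bond. Nothing breaks outright.

The step drawn here, read from left to right, is a Nazarov cyclisation.

Now I walk along the chain on the left. It runs C8, C9, C2, C7, C5, with C2 in the middle. C8 and C5 are its two outer carbons, so joining them closes a ring. The product holds a five-membered ring. C8 is a bare methylene end. C9 carries the tert-butyl group. C2 carries the oxygen, and the positive charge is drawn on that oxygen on the left and on C9 on the right. C7 carries one hydrogen. C5 carries the trifluoromethyl group and ends up as a drawn stereocentre.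

What do I have to settle? Does the ring close in one stage, or does something sit between the two ends of the path? How long is C8-C5 at the saddle point, and how much of that bond is there? Does either end of the new bond give up electrons on the way? How high is the climb, and where does the step end?

I take the path itself: the path runs in one stage.

Next, the saddle point. The charges are IAO charges and the bond orders are of Wiberg's kind, in the IAO basis, at B3LYP-D3(BJ)/def2-SVP. The optimised transition state has C8-C5 measuring 2.20 Å at the transition state and a bond order of 0.37 for C8-C5. For comparison, the calculation places C8-C5 measuring 1.53 Å at the product end of the path. C8-C5 has covered 35% of the way to its product bond order at the transition state.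

I check three of the other bonds at that saddle point: a bond order of 1.35 for C2-C7, a bond order of 1.45 for C8-C9 and a bond order of 1.45 for C7-C5.

On to the electrons. For the methylene end, I set C8 with a charge of -0.17 e at the reactant end of the path beside C8 with a charge of -0.18 e at the transition state. For the other end of the new bond, I set C5 with a charge of -0.07 e at the reactant end of the path beside C5 with a charge of -0.08 e at the transition state.

Where does all this put the transition state between reactant and product? The transition state is early.

Now the energy. What follows is electronic energy at ωB97M-V/def2-TZVP on geometries from B3LYP-D3(BJ)/def2-SVP in the gas phase wherever nothing else is named, with each barrier counted from the minimum at the reactant end of the path. The climb comes out as a 13.6 kcal/mol barrier in electronic energy above the minimum at the reactant end of the path at ωB97M-V/def2-TZVP//B3LYP-D3(BJ)/def2-SVP in the gas phase.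

And where does the step end? The ring closure finishes with a reaction energy in electronic energy between the minima at the two ends of the path at ωB97M-V/def2-TZVP//B3LYP-D3(BJ)/def2-SVP in the gas phase that comes to -19.8 kcal/mol.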